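The forecaster had the drawn structures and the list of changing bonds before it, along with the level and the medium, and it had no number of the calculation. The step as drawn is `C[n:9]1[n:2][n:6][c:5](-c2ccncc2)[n:7]1>>C[N-:9][N+:7]#[C:5]c1ccncc1.[N:2]#[N:6]`. As drawn, from left to right, this step is a loss of dinitrogen from a 2,5-disubstituted tetrazole to a nitrile imine.

What does the drawing show? The five-membered ring of the reactant holds one carbon, C5, and four nitrogens, N2, N6, N7 and N9. Going round the ring, N9 is bonded to N2, N2 to N6, N6 to C5, C5 to N7, and N7 back to N9. A methyl group stands on N9 and a pyridyl ring on C5. Two ring bonds break, C5-N6 and N9-N2. The atoms N2 and N6 leave as dinitrogen, with a triple bond between them. The open chain that remains runs from the methyl group through N9 and N7 to C5, and its drawing has a negative charge on N9, a positive charge on N7 and a triple bond between N7 and C5. Hidden from the forecaster were the height of the climb to the saddle point, the lengths of the two breaking bonds there, and the place of that saddle point on the path.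

What should the climb cost? The forecaster reasoned that part of the barrier would be the price of destroying the delocalization of the ring. The forecaster judged the nitrile imine to be a high-energy product. It reasoned that breaking the ring would carry an enthalpic cost that would show in the barrier. The forecaster assumed that the pyridyl group on C5 and the methyl group on N9 would each help only slightly.

What should the two breaking bonds look like at the saddle point? The forecaster reasoned that C5-N6 would be the weaker of the two. It argued that this bond would also give up the most bonding as the triple bond of the product developed. N9-N2 was thought to stretch somewhat less.

And where should the saddle point lie? The forecaster judged the step to be uphill in enthalpy. It reasoned that the transition state would have to reach toward the separated products. The forecaster concluded that the transition state would be late.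

How high is the climb, then? Unless something else is named, an energy here is a free energy (low modes after Grimme, 1 M) at ωB97X-D/def2-SVP on geometries from B3LYP-D3(BJ)/def2-SVP in the gas phase, and a barrier is counted from the minimum at the reactant end of the path. In the calculation, with the saddle point and the minima on both sides kept as optimised at B3LYP-D3(BJ)/def2-SVP, the barrier in free energy (low modes after Grimme, 1 M) above the minimum at the reactant end of the path in the gas phase comes to 39.2 kcal/mol at B3LYP-D3(BJ)/def2-SVP, 38.4 kcal/mol at B3LYP/6-31G(d), 38.4 kcal/mol at B3LYP-D3(BJ)/6-31G(d), 45.9 kcal/mol at M06-2X/6-311+G(d,p) and 50.8 kcal/mol at ωB97X-D/def2-SVP. The blind forecast of 40.0 kcal/mol for the barrier in free energy (low modes after Grimme, 1 M) above the minimum at the reactant end of the path at ωB97X-D/def2-SVP//B3LYP-D3(BJ)/def2-SVP in the gas phase came out 10.8 kcal/mol too low.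

Where does the path end? The far end carries a 25.2 kcal/mol reaction energy in free energy (low modes after Grimme, 1 M) between the minima at the two ends of the path at ωB97X-D/def2-SVP//B3LYP-D3(BJ)/def2-SVP in the gas phase.

How long are the two breaking bonds at the saddle point? The optimised structure starts with C5-N6 measuring 1.36 Å at the reactant end of the path and arrives at C5-N6 measuring 1.82 Å at the transition state. The forecast of 2.05 Å for C5-N6 came out 0.23 Å too long. The other breaking bond starts with N9-N2 measuring 1.33 Å at the reactant end of the path and arrives at N9-N2 measuring 2.21 Å at the transition state. The forecast of 1.85 Å for N9-N2 came out 0.36 Å too short.

What is the bonding like at that point? By bond order is meant the Wiberg bond order in the IAO basis, by charge the IAO charge, at B3LYP-D3(BJ)/def2-SVP. The saddle point has a bond order of 0.49 for C5-N6 at the transition state and a bond order of 0.29 for N9-N2. Two further ring bonds stand at a bond order of 1.82 for C5-N7 and a bond order of 2.56 for N2-N6. Among the charges, the chain end shows N9 with a charge of 0.15 e at the reactant end of the path, and then N9 with a charge of -0.17 e at the transition state. The ring atom bound for dinitrogen shows N6 with a charge of -0.21 e at the reactant end of the path, and then N6 with a charge of -0.05 e at the transition state.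

Where on the path does the saddle point stand? The path has a single stage. Along the path C5-N6 lags behind N9-N2. C5-N6 stands at 63% of its change in bond order at the transition state, and N9-N2 stands at 77% of its change in bond order. The forecaster's guess that C5-N6 would be the weaker bond at the saddle point and give up the most bonding does not hold. The two breaking bonds have made 70% of their change in bond order on average. The blind forecast that the transition state would be late holds: this is a late transition state. For steps of this kind the more reliable ωB97M-V/def2-TZVP puts the reaction energy about 6 kcal/mol lower than ωB97X-D/def2-SVP does, which would make it about +19 kcal/mol in free energy for this step.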